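A small ring with a cyano group on it: `C1=NC[C@H:9]([C:5]#[N:3])N1>>C1=NC[C@H:9]([N+:3]#[C-:5])N1`. In this step, as in every member of its class, a carbon-nitrogen bond forms and a carbon-carbon bond breaks; the members are steps that start from one molecule, all from two public data sets and recomputed here. In the steps of one class the same bonds change and the same ones share an atom; the members have at most 10 non-hydrogen atoms.

Start at C9, the ring carbon that holds the cyano group. Besides that group it bears one hydrogen, a ring methylene and a ring nitrogen with a hydrogen on it. These are four different groups, and C9 is a stereocentre. The cyano group is joined to C9 through C5, and C5 has a triple bond to N3, the end atom, which carries nothing else. The reactant has no formal charge anywhere. Its ring has five members, three carbons and two nitrogens: the methylene is bonded to a nitrogen that has a double bond to a ring carbon with one hydrogen, and this carbon is bonded in turn to the nitrogen with the hydrogen. In the step C5-C9 breaks and N3-C9 forms, and C9 is the atom these two bonds share. N3 and C5 belong to one group, so that group ends up on the ring by its other end. The product is the isocyano compound: C9 now bears N3, N3 carries a formal positive charge, and C5 is the end atom with a formal negative charge.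

B3LYP-D3(BJ)/def2-SVP for energies, geometries and harmonic frequencies alike, an ideal gas at 298.15 K and 1 atm; in this class one molecule passes through the saddle point, and barriers count from the minimum at the reactant end of the path. From electronic to Gibbs free energy a barrier adds three changes: zero-point energy, thermal enthalpy, and entropy times minus the temperature. This step has an electronic barrier of 53.2 kcal/mol; in free energy it stands at 50.9 kcal/mol: a correction of -2.3 kcal/mol. Taken alone the entropy term amounts to -0.4 kcal/mol; with one molecule, translation is kept and rotation nearly so, and what changes is vibration. 250 steps counted for the class: a median correction of -2.0 kcal/mol, four in five between -3.3 kcal/mol and -1.3 kcal/mol; this step's correction lies inside that range. A margin of 1.3 kcal/mol around the electronic barrier less 2.0 kcal/mol took in at least four in five of these steps: keep it for a further step. Here: 53.2 kcal/mol less 2.0 kcal/mol leaves 51.2 kcal/mol, against 50.9 kcal/mol computed: 0.3 kcal/mol apart, inside the margin.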